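When `C#[N+][NH-]` meets `C#Cc1ccccc1F`, which end of the alkyne goes to which end of the other molecule, and how high is the barrier each way?

Let us read the drawing before anything else. In `[CH:2]#[N+:6][NH-:9]` three atoms stand in a row: C2 carries a hydrogen, N6 in the middle carries the formal positive charge, and N9 carries a hydrogen and the formal negative charge. Neither end bears any group beyond that hydrogen. In `Fc1ccccc1[C:1]#[CH:4]` the two alkyne carbons differ: C1 bears the benzene ring, with its fluorine on the ring carbon next to the point of attachment, while C4 bears a hydrogen.

Two bonds form on either path, one at each end of the three-atom row, and a ring of five atoms closes. The fork lies in how the ends pair up. One way is drawn as `[CH:2]#[N+:6][NH-:9].Fc1ccccc1[C:1]#[CH:4]>>Fc1ccccc1-[c:1]1[nH:9][n:6][cH:2][cH:4]1`. Here C2-C4 forms and N9-C1 forms, and the ring carbon bearing the aryl group ends up bonded to the nitrogen that keeps its hydrogen. This is the substituted carbon at nitrogen path, and it leads to `Fc1ccccc1-c1ccn[nH]1`. The other way is drawn as `[CH:2]#[N+:6][NH-:9].Fc1ccccc1[C:1]#[CH:4]>>Fc1ccccc1-[c:1]1[cH:2][n:6][nH:9][cH:4]1`. Here C2-C1 forms and N9-C4 forms, and the aryl group ends up on a ring carbon with two carbon neighbours. This is the substituted carbon at carbon path, and it leads to `Fc1ccccc1-c1cn[nH]c1`.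

The forecaster reasoned that the formal negative charge would make N9 the electron-rich end. It reasoned that C2 would be the electrophilic end. The forecaster thought that the aryl ring would leave C4 as the alkyne carbon best able to accept electron density. The forecaster judged that C2 on C4 and N9 on C1 would be the best matched pairing, a mistaken inference, since its own premises match the electron-rich N9 with C4. It thought that N9 would also be the compact end to set beside the aryl-bearing carbon. The forecaster expected that the substituted carbon at nitrogen path would have the lower barrier.

Unless something else is named, an energy here is an electronic energy at ωB97M-V/def2-TZVP on geometries from B3LYP-D3(BJ)/def2-SVP in the gas phase and a barrier is counted from the separated molecules. Concerning the two barriers, the blind forecast that the substituted carbon at nitrogen path would have the lower barrier does not hold: the barrier in electronic energy above the separated molecules at ωB97M-V/def2-TZVP//B3LYP-D3(BJ)/def2-SVP in the gas phase on the substituted carbon at carbon path, 9.4 kcal/mol, and that on the substituted carbon at nitrogen path, 8.5 kcal/mol, are about the same. In the calculation, the barrier in electronic energy above the separated molecules at ωB97M-V/def2-TZVP//B3LYP-D3(BJ)/def2-SVP in the gas phase of the substituted carbon at nitrogen path and that of the substituted carbon at carbon path lie 0.9 kcal/mol apart, which counts as about the same. The substituted carbon at nitrogen path and the substituted carbon at carbon path lie too close to name a winner.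

Now look at the transition states. On either path the reacting atoms form a ring of five atoms. To follow the forming bonds we use bond orders: the bond orders are of Wiberg's kind, in the IAO basis, at B3LYP-D3(BJ)/def2-SVP. Start with the path that puts C2 on C4: C2-C4 has covered 18% of the way to its product bond order at the transition state of the substituted carbon at nitrogen path, and N9-C1 has covered 13% of the way to its product bond order. Turn to the path that puts C2 on C1: C2-C1 has covered 17% of the way to its product bond order at the transition state of the substituted carbon at carbon path, and N9-C4 has covered 18% of the way to its product bond order. Within this path, at the transition state of the substituted carbon at carbon path, N9-C4 and C2-C1 are about equally far along.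

Set the two paths side by side, and the mean share of their change in bond order that the two forming bonds have made at the transition state of the substituted carbon at carbon path, 17%, and that at the transition state of the substituted carbon at nitrogen path, 15%, are about the same. The forming bonds of each path can also be compared by their synchronicity: the synchronicity at the transition state of the substituted carbon at nitrogen path, 0.85, is smaller than that at the transition state of the substituted carbon at carbon path, 0.95. Where each saddle point stands on its path is a further question: the transition state is early in both paths.

Beyond the saddle points lie the two products: the reaction energy in electronic energy between the separate, relaxed molecules of the two sides at ωB97M-V/def2-TZVP//B3LYP-D3(BJ)/def2-SVP in the gas phase on the substituted carbon at nitrogen path, -113.0 kcal/mol, is lower than that on the substituted carbon at carbon path, -111.9 kcal/mol. One last pair of barriers comes from the geometry calculations: the barrier in electronic energy above the separated molecules at B3LYP-D3(BJ)/def2-SVP in the gas phase on the substituted carbon at carbon path, 6.8 kcal/mol, is higher than that on the substituted carbon at nitrogen path, 5.3 kcal/mol.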